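In `CC(=O)[N-:8][N+:1](C)=[CH2:9].CC(=O)[C:7](C)=[CH2:2]>>CC(=O)[N:8]1[N:1](C)[CH2:9][C@@:7](C)(C(C)=O)[CH2:2]1`, C9-C7 forms and N8-C2 forms, and C9-N1 drops to a single bond and C7-C2 drops to a single bond. The step drawn here, read from left to right, is a 1,3-dipolar cycloaddition of an azomethine imine to an alkene.

Note to self: go through the azomethine imine atom by atom. Its three reacting atoms run C9, N1, N8. C9 is a bare methylene end, two hydrogens and nothing else on it, doubly bonded to N1. N1 carries the formal positive charge and one methyl group. N8 carries the formal negative charge and an acetyl group, so a carbonyl carbon sits directly on the nitrogen that ends up bonded to C2. The two nitrogens stay joined to each other on both sides of the arrow.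

Now the alkene, with its two reacting atoms, C7 and C2. C2 is again a methylene end with two hydrogens. C7 bears a methyl group and an acetyl group and has no hydrogen, so here too a carbonyl carbon stands directly on a reacting atom. Neither acetyl group changes any of its bonds as drawn.

The pairing, which is easy to get backwards: C9, the methylene end of the azomethine imine, goes to C7, the alkene carbon with the two substituents. N8, the acylated nitrogen, goes to C2, the methylene end of the alkene. Each end of the three-atom unit meets one end of the double bond, so a ring closes.

Counting round the ring of the drawn product: N8, N1, C9, C7, C2, five atoms, three from the azomethine imine and two from the alkene. It has two adjacent nitrogens and no double bond left in it. N8 is now bonded to N1, C2 and the acetyl carbon. N1 is bonded to N8, C9 and its methyl group. Both formal charges are gone. C9 and C2 stay methylene groups, C9 between N1 and C7, C2 between C7 and N8. C7 ends up with four different carbon groups on it: the methyl group, the acetyl group, C9 and C2. It is the stereocentre of the product as drawn.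

The transition state of this step has the shape exo, with the carbonyl of the acetyl group on C7 turned s-trans to the C7-C2 double bond.

Energies are electronic, at B3LYP-D3(BJ)/def2-SVP in the gas phase, counted from the complex of the two partners; how far a bond has come means the share made of its change in Wiberg bond order between the path's two ends. The step has a barrier of 9.2 kcal/mol and a reaction energy of -32.0 kcal/mol. At the saddle point C9-C7 measures 2.35 Å (bond order 0.28) and N8-C2 measures 2.11 Å (bond order 0.37). On the mean the two forming bonds have come 34% of their way at the saddle point; the 120 steps of its class computed alike show a median of 31%, eight of ten between 27% and 34%: this step lies at the upper edge of that span, within a point of its end. Halved at the median of their reaction energies, -37.5 kcal/mol, these steps show a median of 31% at the saddle points of the more downhill half and of 32% in the other half: within a point of each other: in this class the two halves do not part; this step is of the less downhill half. Three classes computed alike, in the order of their median reaction energies, each with that median and with the median of how far the bonds have come at its saddle points: this step's class, 120 steps: -37.5 kcal/mol, 31%; a transfer of two hydrogens from an amine borane to an imine, 36 steps: -19.1 kcal/mol, 38%; a [2+2] cycloreversion of a cyclobutanone to a ketene and an alkene, 32 steps: +22.7 kcal/mol, 52%. A next step of this step's class has 4 points to allow for around the class's median: eight of ten or more of its steps keep within that.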